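The case to consider is one molecule that reorganises: `CN(C)c1ccc([C@H:9]([CH:7]=[CH2:3])[O:6][C:1]#[N:4])cc1>>CN(C)c1ccc(/[CH:9]=[CH:7]/[CH2:3][N:4]=[C:1]=[O:6])cc1`. C9, the carbon that carries the oxygen O6, also bears a hydrogen, an aryl ring with a dimethylamino group on it, and C7, which is joined by a double bond to the terminal methylene carbon C3. On the other side of O6 stands C1, the carbon of a cyano group, triply bonded to N4. In the product the chain reads differently: N4 sits on C3, O6 has left C9, and C1 is bound to N4 and to O6 by double bonds. Thus N4-C3 forms and O6-C9 breaks, while C7-C3 drops to a single bond, C9-C7 rises to a double bond and C1-O6 rises to a double bond. At the transition state the reacting atoms form a ring of six atoms. The step drawn here, read from left to right, is a [3,3]-sigmatropic rearrangement of an allylic cyanate or thiocyanate to an isocyanate or isothiocyanate.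

What a reader wants from such a step is its barrier, yet the word leaves two things open. From which point is the height counted? And how far does the number depend on the method applied to one fixed set of structures?

From here on, unless the sentence names something else, read every energy as electronic energy at ωB97M-V/def2-TZVP on geometries from B3LYP-D3(BJ)/def2-SVP in the gas phase and every barrier as measured from the reactant at its lowest located minimum. The rearrangement then has an 11.8 kcal/mol barrier at ωB97M-V/def2-TZVP//B3LYP-D3(BJ)/def2-SVP in the gas phase, in electronic energy, above the reactant at its lowest located minimum.

The reactant is one molecule, so the count starts on a minimum of that molecule. The minimum at the reactant end of the path is a starting point of its own, and counted from it the step has an 11.7 kcal/mol barrier at ωB97M-V/def2-TZVP//B3LYP-D3(BJ)/def2-SVP in the gas phase, in electronic energy, above the minimum at the reactant end of the path.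

Now the structures stay fixed and the method of the energy changes. Level after level on the same structures (the saddle point and the minima on both sides, from B3LYP-D3(BJ)/def2-SVP), the barrier in electronic energy above the reactant at its lowest located minimum in the gas phase reads 6.2 kcal/mol at B3LYP-D3(BJ)/def2-SVP, 12.6 kcal/mol at M06-2X/def2-TZVP, 10.2 kcal/mol at ωB97X-D/6-311+G(d,p) and 11.8 kcal/mol at ωB97M-V/def2-TZVP. Each of these can also be set against the level that produced the geometries. In the first comparison, from B3LYP-D3(BJ)/def2-SVP to M06-2X/def2-TZVP//B3LYP-D3(BJ)/def2-SVP the barrier, counted from the reactant at its lowest located minimum, rises by 6.4 kcal/mol; both barriers are in electronic energy in the gas phase. In the second, from B3LYP-D3(BJ)/def2-SVP to ωB97X-D/6-311+G(d,p)//B3LYP-D3(BJ)/def2-SVP the barrier, counted from the reactant at its lowest located minimum, rises by 4.0 kcal/mol; both barriers are in electronic energy in the gas phase.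

There remains the place where the step leads. The geometry's own level gives a -34.4 kcal/mol reaction energy at B3LYP-D3(BJ)/def2-SVP in the gas phase, in electronic energy, between the minima at the two ends of the path. The rearrangement has a -27.9 kcal/mol reaction energy at ωB97M-V/def2-TZVP//B3LYP-D3(BJ)/def2-SVP in the gas phase, in electronic energy, between the minima at the two ends of the path.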